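`C[n:8]1[n:9][n:1][c:4](-c2ccccc2-c2ccc(Cl)cc2)[n:7]1`

The reacting atoms carry two substituents as drawn: a methyl group on N8 and, on C4, a phenyl ring whose ortho position bears a para-chlorophenyl group. The two phenyl rings are joined by a single bond, and the chlorine stands on the outer ring. The reaction is `C[n:8]1[n:9][n:1][c:4](-c2ccccc2-c2ccc(Cl)cc2)[n:7]1>>C[N-:8][N+:7]#[C:4]c1ccccc1-c1ccc(Cl)cc1.[N:9]#[N:1]`. The step drawn here, read from left to right, is a loss of dinitrogen from a 2,5-disubstituted tetrazole to a nitrile imine. The tetrazole is a five-membered ring of one carbon and four nitrogens, and it has no formal charges as drawn. Read around the ring, the atoms run C4, N1, N9, N8, N7 and back to C4. Of these, C4 and N8 bear the two substituents, while N1, N9 and N7 bear none. Two bonds break: C4-N1 and N8-N9. Each of them ties one atom of the pair N9 and N1 to the rest of the ring, and that pair, already bonded to each other in the tetrazole, comes away as dinitrogen. In dinitrogen, N9-N1 is drawn as a triple bond, and neither atom bears a substituent or a formal charge. The other three ring atoms remain linked as an open chain with N7 in the middle, which is the nitrile imine `C[N-:8][N+:7]#[C:4]c1ccccc1-c1ccc(Cl)cc1`. New in it are the triple bond C4-N7, a formal positive charge on N7 and a formal negative charge on N8, which still bears the methyl group. C4 still bears the biaryl substituent. No bond forms between atoms that were unbonded in the tetrazole, and one molecule gives two. B3LYP-D3(BJ)/def2-SVP for energies, geometries and harmonic frequencies alike, an ideal gas at 298.15 K and 1 atm; in this class one molecule passes through the saddle point, and barriers count from the reactant at its lowest located minimum. From electronic to Gibbs free energy a barrier adds three changes: zero-point energy, thermal enthalpy, and entropy times minus the temperature. A correction of -4.7 kcal/mol leads from 42.0 kcal/mol in electronic energy to 37.3 kcal/mol in free energy. By itself the entropy term is -1.7 kcal/mol: on one molecule's way to the saddle point, translation and nearly all rotation stay as they were. Over 197 counted reactions of the class: a median of -4.7 kcal/mol, -5.0 kcal/mol to -4.1 kcal/mol for four in five; here it lies inside that range. Taking 4.7 kcal/mol off the electronic barrier of each of these reactions gave the one in free energy to within 0.6 kcal/mol in at least four cases in five: the margin to keep. 42.0 kcal/mol less 4.7 kcal/mol leaves 37.3 kcal/mol; computed: 37.3 kcal/mol; the gap, 0.0 kcal/mol, lies inside the margin.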